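`[H]/N=[C:5](/N)[CH3:6].O=[C:7]=[O:2]`

Student: What happens to the bonds when acetamidine meets carbon dioxide, and how high is the barrier for that step?

Tutor: Start with the ring in which the bonds change: at the saddle point the reacting atoms C5, C6, C7 and O2 form a ring of four atoms. The reaction as drawn is `[H]/N=[C:5](/N)[CH3:6].O=[C:7]=[O:2]>>[H]/N=[C:5](/N)[O:2][C:7](=O)[CH3:6]`. The bonds that change in this step: a carbon-carbon bond forms, a carbon-oxygen bond forms, a carbon-carbon bond breaks and a carbon-oxygen double bond becomes a single bond; the members of its class, steps that start from two molecules, drawn from a public data set and recomputed here, share this pattern. For the class it counts which bonds change and which of them share an atom, nothing else in the molecules; no member has more than 10 non-hydrogen atoms.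

Now take the two molecules in turn. In acetamidine, C5 is the amidine carbon: it bears an amino group, a double bond to a nitrogen with one hydrogen, and the methyl group whose carbon is C6. C6 carries three hydrogens and has C5 as its one other neighbour. In carbon dioxide, C7 has two double bonds to oxygen, and O2 is one of those two oxygens. C6-C7 forms, joining the methyl carbon to the carbon of carbon dioxide. C5-O2 forms, joining the amidine carbon to that oxygen. C6-C5 breaks, which parts the methyl group from the amidine carbon. C7-O2 drops to a single bond. The product is one molecule with a new oxygen link: O2 joins C5 to C7, C5 bears O2 where the methyl group stood, and C7 now bears the methyl group.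

B3LYP-D3(BJ)/def2-SVP for energies, geometries and harmonic frequencies alike, ideal gases at 298.15 K and 1 atm each; in this class two molecules meet at the saddle point, and barriers count from the separated molecules. A Gibbs free energy of activation adds to the electronic barrier the changes in zero-point energy, thermal enthalpy and, times minus the temperature, entropy. This step's barrier: 91.1 kcal/mol in electronic energy, 98.6 kcal/mol in free energy; the correction is +7.5 kcal/mol. Two molecules become one unit at the saddle point, so free motion turns into vibration: the entropy term alone comes to +9.8 kcal/mol. 72 steps of the class are counted: their median correction is +13.2 kcal/mol, and four of five run from +11.1 kcal/mol to +15.2 kcal/mol; this step's correction lies under that range. The rule to carry over: electronic barrier plus 13.2 kcal/mol gives the barrier in free energy, within 2.1 kcal/mol for at least four in five counted steps. For this step the sum is 104.3 kcal/mol, the computed barrier 98.6 kcal/mol: a gap of 5.7 kcal/mol, outside the margin. B3LYP-D3(BJ)/def2-SVP puts this step's electronic barrier too low: on the same geometries ωB97M-V/def2-TZVP gives 98.2 kcal/mol.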